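Student: When somebody quotes "the barrier" for this allyl vinyl sulfide rearrangement, which number do they mean?

Tutor: Start with the molecule as drawn, `C[C:6]([S:5][CH2:1][CH:2]=[CH2:9])=[CH2:8]`. Sulfur S5 links an allyl group, C1 to C2 to C9, with a vinyl group whose carbon C6 bears a methyl group and the terminal methylene C8. On the way to `C[C:6](=[S:5])[CH2:8][CH2:9][CH:2]=[CH2:1]`, C8-C9 forms and S5-C1 breaks. C6-S5 rises to a double bond, C1-C2 rises to a double bond, C8-C6 drops to a single bond and C2-C9 drops to a single bond. The reacting atoms form a ring of six atoms at the transition state, in the boat shape.

What would one say from the structures alone? The forecaster reasoned that the boat should lie above a chair arrangement, since the two allylic fragments would come into closer contact. It thought that the long bonds to sulfur and the sulfur lone pairs should keep the underlying barrier moderate. The methyl group on C6 was expected to change the barrier hardly at all. For the reaction energy, the forecaster argued that the new double bond to sulfur would be weak, so that the driving force should be mild. It reasoned that the methyl group should stabilise the thioketone somewhat.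

Now a convention is needed: energies are given in electronic energy at ωB97M-V/def2-TZVP//B3LYP-D3(BJ)/def2-SVP in the gas phase, unless something else is named, and a barrier is counted from the reactant at its lowest located minimum. In that convention the saddle point has a barrier in electronic energy above the reactant at its lowest located minimum at ωB97M-V/def2-TZVP//B3LYP-D3(BJ)/def2-SVP in the gas phase that comes to 31.6 kcal/mol. The blind forecast of 32.0 kcal/mol for the barrier in electronic energy above the reactant at its lowest located minimum at ωB97M-V/def2-TZVP//B3LYP-D3(BJ)/def2-SVP in the gas phase was 0.4 kcal/mol too high, which counts as a hit. On the balance between the two sides, the blind forecast of -7.0 kcal/mol for the reaction energy in electronic energy between the separate, relaxed molecules of the two sides at ωB97M-V/def2-TZVP//B3LYP-D3(BJ)/def2-SVP in the gas phase was 3.0 kcal/mol too low.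

That was one kind of energy. Zero-point energy is the vibrational energy that a molecule keeps even in its lowest vibrational state. With it included, the calculation gives a barrier in electronic energy with zero-point energy above the reactant at its lowest located minimum at ωB97M-V/def2-TZVP//B3LYP-D3(BJ)/def2-SVP in the gas phase that comes to 31.2 kcal/mol. The thermal terms come next, with a barrier in enthalpy above the reactant at its lowest located minimum at ωB97M-V/def2-TZVP//B3LYP-D3(BJ)/def2-SVP in the gas phase that comes to 30.7 kcal/mol. One step on stands a barrier in free energy (harmonic, 1 atm) above the reactant at its lowest located minimum at ωB97M-V/def2-TZVP//B3LYP-D3(BJ)/def2-SVP in the gas phase that comes to 32.3 kcal/mol. Treating the low modes differently leaves a barrier in free energy (low modes after Grimme, 1 atm) above the reactant at its lowest located minimum at ωB97M-V/def2-TZVP//B3LYP-D3(BJ)/def2-SVP in the gas phase that comes to 31.9 kcal/mol. For the other standard state, the computed value is a barrier in free energy (low modes after Grimme, 1 M) above the reactant at its lowest located minimum at ωB97M-V/def2-TZVP//B3LYP-D3(BJ)/def2-SVP in the gas phase that comes to 31.9 kcal/mol.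

Student: And if the geometries stay and only the level changes?

Tutor: Then the barrier in electronic energy above the reactant at its lowest located minimum in the gas phase, always with the saddle point and the minima on both sides as optimised at B3LYP-D3(BJ)/def2-SVP, comes to 23.8 kcal/mol at B3LYP-D3(BJ)/def2-SVP, 24.7 kcal/mol at B3LYP/6-31G(d), 30.2 kcal/mol at ωB97X-D/def2-SVP and 31.6 kcal/mol at ωB97M-V/def2-TZVP. Measured against the geometry's own level, set against B3LYP-D3(BJ)/def2-SVP, B3LYP/6-31G(d)//B3LYP-D3(BJ)/def2-SVP moves the barrier, counted from the reactant at its lowest located minimum, by 0.9 kcal/mol, which counts as about the same, both in electronic energy in the gas phase. For the other functional in the same basis, set against B3LYP-D3(BJ)/def2-SVP, ωB97X-D/def2-SVP//B3LYP-D3(BJ)/def2-SVP raises the barrier, counted from the reactant at its lowest located minimum, by 6.4 kcal/mol, both in electronic energy in the gas phase.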